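The starting sulfone, `O=[S:9]1(=O)[CH2:8][CH:5]=[CH:2][C@H:1]1c1cccc(Cl)c1`, is a five-membered ring of one sulfur and four carbons. S9 carries two oxo oxygens and is bonded to C1 and C8. C1 carries a meta-chlorophenyl group and one hydrogen, and it is the stereocentre of the molecule. On that aryl ring the chlorine stands at a meta position relative to the carbon bonded to C1. C8, the other neighbour of S9, is a methylene group with two hydrogens. C2 and C5 each carry one hydrogen and are joined by the carbon-carbon double bond of the ring. The two carbons on sulfur therefore differ as drawn: one bears the aryl group, and the other bears hydrogens alone.

The reaction as drawn is `O=[S:9]1(=O)[CH2:8][CH:5]=[CH:2][C@H:1]1c1cccc(Cl)c1>>O=[S:9]=O.Clc1cccc(/[CH:1]=[CH:2]\[CH:5]=[CH2:8])c1`. Read from left to right, the sulfur leaves the ring with both of its oxygens as sulfur dioxide, `O=[S:9]=O`, and the four ring carbons remain as an open chain, the diene `[CH2:8]=[CH:5]/[CH:2]=[CH:1]\c1cccc(Cl)c1`. Both carbon-sulfur bonds of the ring must break, and the chain that remains must hold two double bonds, one at each end, with a single bond between them. The aryl group stays on its carbon, which is now a doubly bonded end of the diene, and the stereocentre is gone. As drawn, the aryl group and C5 stand cis across the double bond between C1 and C2. The aryl ring, its chlorine and the two oxygens on S9 keep all their connections.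

How high is the barrier of this step? No structure was relaxed in a solvent: each number there rests on single points at the gas-phase geometries and is set against the gas phase; energies are electronic, at B3LYP-D3(BJ)/def2-SVP, the barrier counted from the minimum at the reactant end of the path; 0.5 kcal/mol or less counts as about the same. For this ring opening the calculation finds a barrier of 18.8 kcal/mol in the gas phase. In the conductor-like model acetonitrile raises the barrier by 1.9 kcal/mol and toluene raises it by 1.1 kcal/mol. In SMD acetonitrile raises the barrier by 1.8 kcal/mol and toluene raises it by 0.8 kcal/mol. The conductor-like model and SMD lie within 0.5 kcal/mol of each other in the barrier, for each solvent. By charge is meant the IAO charge. The labelled atoms are the sulfur S9 and the four former ring carbons C1, C2, C5 and C8: C8-S9 breaks, C1-S9 breaks, C8-C5 rises to a double bond, C2-C1 rises to a double bond, and C5-C2 drops to a single bond. At the transition state the labelled atoms bear 0.62 e less charge, signs aside, than at the reactant end of the path. Of every 100 steps computed alike whose labelled atoms bear over 0.10 e less charge, signs aside, at the transition state, acetonitrile in the conductor-like model lowers the barrier in 31, leaves it about the same in 36 and raises it in 33: this step is one of the 33 with the higher barrier; in SMD acetonitrile raises this step's barrier. On the same geometries the more reliable ωB97M-V/def2-TZVP gives this step a gas-phase barrier of 34.1 kcal/mol.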